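What did the forecaster have to go on, and what was hidden? It had the drawn molecules, the list of bonds that change, and the question. It had no energy, no length, no bond order.

The structures are quickly read. Methanol `CO` meets the diimine `[H]/N=C\C=N/[H]`, whose two imine carbons are joined by a single bond. Written with labels, the step is `C[OH:4].[H]/N=[CH:8]\[CH:7]=N/[H]>>[H]/N=[CH:8]\[O:4]C.N=[CH2:7]`. To fix the names, partner A is `C[OH:4]`, which bears O4 and H4, and partner B is `[H]/N=[CH:8]\[CH:7]=N/[H]`, which bears C7 and C8. O4-C8 forms and H4-C7 forms, while O4-H4 breaks and C7-C8 breaks. The reacting atoms close a ring of four at the transition state.

How did the forecaster get from there to its guesses? The forecaster reasoned that a four-membered cyclic arrangement would force poor orbital overlap, so that the barrier should be high. It expected the nitrogen on C8 to help the approach of oxygen, and it expected the nitrogen on C7 to help the hydrogen transfer. The forecaster thought that the central carbon-carbon bond would have to give way substantially while the two new bonds were only partly made. H4-C7 was expected at an intermediate length. O4-C8 was expected to be the more stretched of the two new contacts, since the forecaster judged it the weaker partner. Weighing bond breaking against bond making, the forecaster concluded that the transition state should lie midway.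

What has to be known to begin with is the geometry of the saddle point. For the migrating hydrogen, the optimised structure has an H4-C7 distance of 1.40 Å at the transition state, on the way to an H4-C7 distance of 1.11 Å at the product end of the path. The blind forecast of 1.42 Å for H4-C7 at the transition state was 0.02 Å too long, which counts as a hit. And where does the oxygen stand? The same structure shows an O4-C8 distance of 1.78 Å. On this second contact, the forecast of 1.90 Å for O4-C8 was 0.12 Å too long, which counts as a hit. The two bonds being given up stand at an O4-H4 distance of 1.22 Å and a C7-C8 distance of 2.00 Å.

Which motion carries the system over the top? The saddle point has a single imaginary frequency of 1718i cm-1; H4-C7 makes up 51% of the stretching of the four forming and breaking bonds in the imaginary mode, and O4-H4 makes up 47% of the stretching of the four forming and breaking bonds in the imaginary mode.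

How far have the bonds come? A convention is needed here: by bond order is meant the Wiberg bond order in the IAO basis, by charge the IAO charge, at B3LYP-D3(BJ)/def2-SVP. Bond by bond, C7-C8 stands at 63% of its change in bond order at the transition state, and H4-C7 stands at 41% of its change in bond order. Over the whole set, on average the four forming and breaking bonds stand at 51% of their change in bond order. As to the place of the saddle point on the path, the blind forecast that the transition state would be central holds: this is a central transition state.

What does it cost to get there? A word on conventions: unless something else is named, an energy here is an electronic energy at ωB97M-V/def2-TZVP on geometries from B3LYP-D3(BJ)/def2-SVP in the gas phase, and a barrier is counted from the complex of the two partners. What does each partner pay to reach its shape at the saddle point? Bending the alcohol takes 24.4 kcal/mol of electronic energy to distort partner A into its transition-state shape at B3LYP-D3(BJ)/def2-SVP in the gas phase. For the diimine the calculation finds 54.6 kcal/mol of electronic energy to distort partner B into its transition-state shape at B3LYP-D3(BJ)/def2-SVP in the gas phase. The two ends of the path are separated by a reaction energy of -0.7 kcal/mol in electronic energy between the minima at the two ends of the path at ωB97M-V/def2-TZVP//B3LYP-D3(BJ)/def2-SVP in the gas phase. The climb itself comes out as an 85.1 kcal/mol barrier in electronic energy above the complex of the two partners at ωB97M-V/def2-TZVP//B3LYP-D3(BJ)/def2-SVP in the gas phase. Against that figure, the blind forecast of 52.0 kcal/mol for the barrier in electronic energy above the complex of the two partners at ωB97M-V/def2-TZVP//B3LYP-D3(BJ)/def2-SVP in the gas phase was 33.1 kcal/mol too low.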